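Start with what sits on the reacting atoms in `[CH2:8]=[S+:3][O-:1].COC(=O)[CH:6]=[CH2:9]>>COC(=O)[C@H:6]1[O:1][S:3][CH2:8][CH2:9]1`. One partner is a three-atom unit: C8 is a bare methylene end with two hydrogens, double-bonded to S3, and S3 carries O1. As drawn, S3 bears a formal plus and O1 a formal minus. The other partner is an alkene with a methyl ester. The ester group stands on C6, which also has one hydrogen, and C9, the other alkene carbon, is a plain methylene end.

Each partner therefore brings two ends. The three-atom unit offers C8 and O1, with S3 between them, and the alkene offers C6 and C9. The labels in the product tell us which end meets which: O1 is attached to C6, and C8 is attached to C9. That pairing puts the oxygen on the carbon that holds the ester and joins the two methylene carbons to each other.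

Walk round the product, `COC(=O)[C@@H:6]1[CH2:9][CH2:8][S:3][O:1]1`, and you pass C6, O1, S3, C8 and C9, then come back to C6. This is a saturated five-membered ring with the oxygen and the sulfur side by side. The ester group stays on C6, outside the ring, and is drawn unchanged. C6 now has four different neighbours: a hydrogen, O1, C9 and the ester carbon.

Two bonds form in this step, C8-C9 and O1-C6. C8-S3 drops to a single bond, and C9-C6 drops to a single bond. The product as drawn has no formal charges, and every atom of both partners ends up in it. At the saddle point the reacting atoms form a ring of five atoms, and the calculation finds the arrangement endo, with the ester carbonyl group s-cis to the reacting C9-C6 double bond. How high is this saddle point?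

Each number in a solvent rests on single points at the gas-phase geometries, in electronic energy at B3LYP-D3(BJ)/def2-SVP, and is set against the gas phase; the barrier is counted from the complex of the two partners; up to 0.5 kcal/mol counts as about the same. For this ring closure the calculation gives a barrier of 12.0 kcal/mol in the gas phase. Acetonitrile lowers the barrier by 0.5 kcal/mol in the conductor-like model and lowers it by 1.6 kcal/mol in SMD: the first counts as about the same as in the gas phase. Toluene lowers the barrier by 0.3 kcal/mol in the conductor-like model and lowers it by 1.2 kcal/mol in SMD: the first counts as about the same as in the gas phase. In the conductor-like model the barrier comes out about the same in acetonitrile and in toluene: 0.2 kcal/mol apart. The charges are IAO charges. The labelled atoms are O1, S3 and C8 of the three-atom unit and C6 and C9 of the alkene as drawn; at them C8-C9 and O1-C6 form, and C8-S3 and C9-C6 drop to single bonds. Signs aside, the labelled atoms bear 0.40 e less charge at the transition state than at the reactant end of the path. Of every 100 steps computed alike whose labelled atoms bear over 0.10 e less charge, signs aside, at the transition state, acetonitrile in the conductor-like model lowers the barrier in 31, leaves it about the same in 36 and raises it in 33: this step is one of the 36 with about the same barrier; in SMD acetonitrile lowers this step's barrier. With the geometries unchanged, a better level, ωB97M-V/def2-TZVP, gives this step a gas-phase barrier of 20.4 kcal/mol.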